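The groups on the reacting atoms can be read off the reaction as drawn: `C[Si](C)(C)O/[CH:3]=[CH:8]/[CH2:4][SiH3:7]>>C[Si](C)(C)O[C@H:3]([CH:8]=[CH2:4])[SiH3:7]`. C3 carries an oxygen, and that oxygen carries a trimethylsilyl group. Beside the oxygen, C3 has one hydrogen and its double bond to C8. C8 has one hydrogen and stands between C3 and C4. C4 is a methylene carbon, and it holds Si7. Si7 bears three hydrogens beside that carbon.

As drawn, from left to right, this step is a 1,3-silyl shift of an allylsilane.

What does the reactant look like as a whole? Its backbone is a chain of three carbons, C3, C8 and C4. The oxygen stands on one end of that chain and Si7 on the other. The double bond lies between C3 and C8, and it is drawn with the oxygen and C4 on opposite sides.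

Which bonds change? Si7-C3 forms. Si7-C4 breaks. One bond therefore forms and one breaks, and Si7 is an end of each. C4-C8 rises to a double bond. C8-C3 drops to a single bond. The three carbons stay joined in the same sequence throughout, so the double bond changes place along the chain while the chain itself stays whole.

What does the product look like? C3 now holds four different groups: the oxygen with its trimethylsilyl group, one hydrogen, Si7, and a vinyl group made of C8 and C4. C3 is drawn with a defined configuration. C4 has become the methylene end of the double bond, with two hydrogens and its bond to C8 as its only connections.

What stays as it was? The oxygen remains on C3, the trimethylsilyl group remains on the oxygen, and Si7 keeps its three hydrogens. Reactant and product are isomers. In each of them, Si7 stands on a carbon with single bonds alone, and the other end of the chain is part of the double bond. The oxygen and Si7 start on opposite ends of the chain and finish on the same carbon, C3.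

Counted from the minimum at the reactant end of the path, the energies are electronic, at B3LYP-D3(BJ)/def2-SVP in the gas phase; how far a bond has come is measured by the share made of its change in Wiberg bond order from end to end of the path. 55.5 kcal/mol up to the saddle point, +8.2 kcal/mol from end to end of the path. At the saddle point Si7-C3 measures 2.29 Å (bond order 0.27) and Si7-C4 measures 2.36 Å (bond order 0.24).

The 45 steps of its class, computed alike, have a median of 52% for how far the two forming and breaking bonds have come at the saddle point, and eight of ten lie between 50% and 54%; here it is 53% on the mean: this step lies at the upper edge of that span, within a point of its end. Halved at the median of their reaction energies, +4.2 kcal/mol, these steps show a median of 51% at the saddle points of the less uphill half and of 53% in the other half: in this class the bonds have come less far at the saddle points of the less uphill steps; this step is of the more uphill half. Its class beside two others computed alike, in the order of their median reaction energies; each gives that median and the median of how far the bonds have come at the saddle points: 3,859 steps of the kind a Diels-Alder reaction: -34.9 kcal/mol, 35%; 90 steps of the kind a [3,3]-sigmatropic rearrangement of an allylic imidate to an amide (the Overman type): -19.1 kcal/mol, 45%; this step's own class, 45 steps: +4.2 kcal/mol, 52%.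

Over the steps of this step's class the bond in Si7-C3's place is the further along at the saddle point in 0 of every 100, the one in Si7-C4's place in 100; in 0 the two are level or no call can be made; in this step Si7-C4 is the further along. On a next step of this step's class allow for 2 points to either side of the class's median: eight of ten or more of its steps lie within that; less far the less uphill that next step is.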